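Student: What changes at the reacting atoms of this tetrazole, and what margin do I keep on the barrier of a further step of its kind?

Tutor: Take the step as drawn: `CCC(=O)c1ccccc1-[c:3]1[n:4][n:5][n:2](C)[n:6]1>>CCC(=O)c1ccccc1[C:3]#[N+:6][N-:2]C.[N:4]#[N:5]`. The step drawn here, read from left to right, is a loss of dinitrogen from a 2-substituted tetrazole to a nitrile imine.

Now look at the groups on the reacting atoms. C3 carries a benzene ring, and the ring carbon next to that attachment bears a propanoyl group, a ketone whose carbonyl carbon also holds an ethyl group. N2 carries a methyl group. N4, N5 and N6 carry no substituent. The five-membered ring of the reactant has one carbon and four nitrogens, and it runs C3, N4, N5, N2, N6 and back to C3. The reactant carries no formal charge.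

Two bonds break in this step: C3-N4 and N2-N5. N4 and N5 leave as the dinitrogen molecule, drawn with a triple bond N5-N4. The other product is an open chain. In it, C3 is drawn with a triple bond to N6, N6 carries a formal positive charge, and N2, with its methyl group, carries a formal negative charge. These two charges stand on neighbouring nitrogens, and the chain is neutral overall.

A barrier is counted from the reactant at its lowest located minimum; the geometries are those optimised in the gas phase, and a solvent model enters by single-point energies on them; the level is B3LYP-D3(BJ)/def2-SVP throughout, and the kind of energy is electronic. The barrier of this step is 48.3 kcal/mol in a conductor-like polarizable continuum model of acetonitrile, 49.4 kcal/mol in the SMD (solvation model based on density) continuum model of acetonitrile; the shift with the change of model is +1.1 kcal/mol. Across the 274 steps counted in this class, eight of ten shifts lie from +0.7 kcal/mol to +1.3 kcal/mol, around a median of +1.1 kcal/mol; this step is one of the counted; it lies within that span. With a further step of the class in view, the class's rule gives that step's barrier in the SMD model of acetonitrile as the one in the conductor-like model of acetonitrile plus 1.1 kcal/mol, in most cases within 0.4 kcal/mol, the span's greatest distance from the median; the margin tells how well the one model's barrier can stand in for the other's, nothing on either model's accuracy. For the step at hand, 48.3 kcal/mol plus 1.1 kcal/mol gives 49.4 kcal/mol, the very value computed in the SMD model of acetonitrile, to the tenth; without the 1.1 kcal/mol of the rule the gap is 1.1 kcal/mol.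

How often such an estimate holds was counted on some computed cases of the class; for further cases it may hold less often.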